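The forecaster reasoned from the drawing `c1ccc([N+:3](=[CH2:2])[O-:6])cc1.C/[CH:5]=[CH:7]/C(F)(F)F>>C[C@H:5]1[CH2:2][N:3](c2ccccc2)[O:6][C@@H:7]1C(F)(F)F` that O6 would be the nucleophilic end of the dipole. As drawn, from left to right, this step is a 1,3-dipolar cycloaddition of a nitrone to an alkene. Partner A is `[CH2:2]=[N+:3]([O-:6])c1ccccc1`, which bears C2, N3 and O6, and partner B is `C/[CH:5]=[CH:7]/C(F)(F)F`, which bears C5 and C7.

What must change in the drawing? C2-C5 and O6-C7 are the two new bonds, and the product is a ring of five atoms holding C5, C2, N3, O6 and C7. The methyl group stands on C5, the trifluoromethyl group on C7 and the phenyl group on N3. C2 is a methylene end.

Which of the two new bonds should be the shorter at the transition state? The forecaster reasoned, probably mistakenly, that the trifluoromethyl group would make C7 the electron-poor end of the alkene (in the usual picture, that end is the far carbon, C5). It reasoned that O6-C7 would therefore have the stronger electronic drive. The forecaster thought that the unsubstituted C2 would reach C5 with little resistance. The forecaster expected C2-C5 to be the shorter and the more developed bond, and it reasoned that the trifluoromethyl group would keep O6 further out from C7.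

How high should the barrier be? The forecaster reasoned that the phenyl group on N3 would spread out the dipole and raise the cost of disrupting it. It argued that the alkene would be a reasonable partner, and it thought that the methyl group would hinder C5 slightly.

What should the transition state look like? The forecaster judged that the two bond lengths it had in mind would mark a central transition state.

Now the calculation takes over. The path has a single stage, and the transition state on it carries a single imaginary frequency of 345i cm-1. This saddle point is the exo one, with the methyl group as the reference, and its reacting atoms form a ring of five atoms. C2-C5 makes up 69% of the stretching of the two forming bonds in the imaginary mode, and O6-C7 makes up 31% of the stretching of the two forming bonds in the imaginary mode.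

Start with the carbon-carbon contact. The optimised structure has C2-C5 measuring 2.14 Å at the transition state. The forecast of 2.15 Å for C2-C5 turned out 0.01 Å too long, which counts as a hit. The carbon-oxygen contact stands beside it, with O6-C7 measuring 2.19 Å. The forecast of 2.35 Å for O6-C7 turned out 0.16 Å too long. The finished ring has C2-C5 measuring 1.54 Å at the product end of the path and O6-C7 measuring 1.43 Å.

That leaves the look of the transition state. Charges are IAO charges and bond orders are Wiberg bond orders in the IAO basis, at B3LYP-D3(BJ)/def2-SVP. The forming contacts appear as C2-C5 with a bond order of 0.40 at the transition state and O6-C7 with a bond order of 0.29. The bonds of the old skeleton appear as C2-N3 with a bond order of 1.34, C5-C7 with a bond order of 1.49 and N3-O6 with a bond order of 1.24. Along the whole path, C2-C5 has made 40% of its change in bond order, and O6-C7 has made 30% of its change in bond order. On average the two forming bonds stand at 35% of their change in bond order, and the calculation assigns a synchronicity of 0.86 at the transition state. The blind forecast that the transition state would be central does not hold: the transition state is early.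

Last comes the height of the climb. Energies are given in electronic energy at ωB97M-V/def2-TZVP//B3LYP-D3(BJ)/def2-SVP in the gas phase and a barrier is counted from the complex of the two partners, unless something else is named. The overall step comes with a reaction energy of -34.0 kcal/mol between the minima at the two ends of the path, in electronic energy at ωB97M-V/def2-TZVP//B3LYP-D3(BJ)/def2-SVP in the gas phase. Deforming each partner has its price: the electronic distortion energy of partner A at B3LYP-D3(BJ)/def2-SVP in the gas phase, 10.8 kcal/mol, and that of partner B, 10.8 kcal/mol, are about the same. The interaction enters as well: the 10.8 kcal/mol of electronic energy to distort partner A, the 10.8 kcal/mol of electronic energy to distort partner B and the electronic interaction energy of -18.0 kcal/mol between them add up to the barrier of 3.6 kcal/mol in electronic energy above the separated molecules at B3LYP-D3(BJ)/def2-SVP in the gas phase. The climb itself comes out as a barrier of 14.4 kcal/mol above the complex of the two partners, in electronic energy at ωB97M-V/def2-TZVP//B3LYP-D3(BJ)/def2-SVP in the gas phase. The blind forecast of 14.0 kcal/mol for the barrier in electronic energy above the complex of the two partners at ωB97M-V/def2-TZVP//B3LYP-D3(BJ)/def2-SVP in the gas phase turned out 0.4 kcal/mol too low, which counts as a hit.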